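Start with the drawing, `[CH:1]#[N+:5][CH2-:7].COC(=O)OC[C:9]#[CH:3]>>COC(=O)OC[C:9]1=[CH:3][CH:1]=[N:5][CH2:7]1`, and look at what sits on and next to the reacting atoms. As drawn, from left to right, this step is a 1,3-dipolar cycloaddition of a nitrile ylide to an alkyne. What does the ylide `[CH:1]#[N+:5][CH2-:7]` carry at its two ends? Hydrogen alone: C1 bears one hydrogen and C7 bears two, with N5 between them. You can read the formal charges off the same drawing: positive on N5, negative on C7. And the alkyne `[CH:3]#[C:9]COC(=O)OC`? C3 is its terminal carbon, with one hydrogen, while C9 bears a methylene group, and through that group's oxygen hangs the methyl carbonate group. What stands on the right? One neutral molecule, `COC(=O)OC[C:9]1=[CH:3][CH:1]=[N:5][CH2:7]1`, with a five-membered ring that holds one nitrogen atom. Which bonds are new? C1-C3 forms between the two hydrogen-bearing carbons, and C7-C9 forms between the ylide's methylene carbon and the alkyne carbon with the side chain. Which bonds are gone? No pair of atoms bonded on the left comes apart on the right. C3-C9 is a triple bond on the left and a double bond in the ring. The ylide's carbon-nitrogen triple bond stands as a double bond in the ring.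

The comparison is of electronic energies in the gas phase; the geometries come from B3LYP-D3(BJ)/def2-SVP and stay the same at both levels; each reaction energy is taken between the separate, relaxed molecules of the two sides. This step's reaction energy is -95.7 kcal/mol at B3LYP-D3(BJ)/def2-SVP and -89.9 kcal/mol at B3LYP-D3(BJ)/def2-TZVP; the shift is +5.8 kcal/mol. In this class, with 296 steps counted, the shift has its median at +5.6 kcal/mol; +5.1 kcal/mol to +6.4 kcal/mol holds eight of ten; this step is among those counted and lies inside that span. With a further step of this class in hand, the estimate of the reaction energy at B3LYP-D3(BJ)/def2-TZVP is the value at B3LYP-D3(BJ)/def2-SVP plus 5.6 kcal/mol, give or take 0.8 kcal/mol, as far as that span reaches from the median; the margin tells how well the one level can stand in for the other in this class, not how accurate either is. Applied to this step, the rule turns -95.7 kcal/mol into -90.1 kcal/mol (plus 5.6 kcal/mol), where B3LYP-D3(BJ)/def2-TZVP gives -89.9 kcal/mol, 0.2 kcal/mol away, inside the margin.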